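How high is the barrier for this step, and how close can someone come from the structures alone?

Let us begin with what the forecaster could see, and what not. The forecaster could see the structures, the bonds that change, the level and the medium, and it could see no number from the calculation. Here is the reaction as drawn: `C1c2c(nc(-c3ncccc3)o2)CC[N:9]1Cc1cc(C#N)ccc1.N(C([CH2:8][Cl:3])=O)C>>CNC(=O)[CH2:8][N@@+:9]1(Cc2cccc(C#N)c2)CCc2nc(-c3ccccn3)oc2C1.[Cl-:3]`.

The step is a substitution of halide by a tertiary amine.

The substrate carries N9, a ring nitrogen with three carbon neighbours. The chloroacetamide carries C8, a methylene group between Cl3 and the amide carbonyl. N9-C8 forms and C8-Cl3 breaks, so two neutral reactants give a cation and a chloride anion.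

The forecaster reasoned that this separation of charges would be costly. It thought that the amide carbonyl next to C8 should help the attack of N9. It also reasoned that the amide hydrogen might lean toward the departing chlorine. The large substrate should help to carry the separated charges as well. Against this, the forecaster argued that N9 would be a fairly encumbered nitrogen. It assumed that the nearby cyanobenzyl and oxazole-fused groups would slightly reduce its basicity. The barrier should reflect the balance of these effects. The forecaster expected C8-Cl3 to be well stretched at the transition state, and it expected N9-C8 to be somewhat longer than its final value.

Now to the numbers.

OrbMol v2 (a neural network potential) produced coordinates and energies.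

The measure is gas-phase free energy (Grimme's treatment of low modes, at 298 K and 1 atm), from the complex of the two partners, unless noted.

This step has a barrier that comes to 34.0 kcal/mol. The blind forecast of 24.0 kcal/mol for the barrier turned out 10.0 kcal/mol too low. The path started from a single initial conformer.

Next comes the arrangement around C8. The saddle point has an angle N9-C8-Cl3 of 169° at the saddle point.

GFN2-xTB provided charges and Wiberg bond orders.

The two changing bonds appear as N9-C8 with a bond order of 0.40 in the transition state and C8-Cl3 with a bond order of 0.46. As for the two partners, the substrate has given up charge at the transition state, and the chloroacetamide has taken up charge at the saddle point.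

Then the lengths, one bond at a time. For the breaking bond, the reactant has C8-Cl3 measuring 1.79 Å at the start of the path, and the saddle point has a C8-Cl3 separation of 2.37 Å at the saddle point. The forecast of 2.40 Å for C8-Cl3 came out 0.03 Å too long.

For the forming bond, the product has N9-C8 at 1.52 Å at the product end of the path, and the saddle point has N9-C8 measuring 1.98 Å in the transition state. The guess of 2.00 Å for N9-C8 lay 0.02 Å too long. The potential stands in for ωB97M-V/def2-TZVPD.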